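At the reactant end of the path stand the two partners, with every bond as drawn on the left of this scheme: `FC(F)[C:1]#[N+:8][N-:9]c1ccccc1.CS(=O)(=O)[C:5]#[N:7]>>CS(=O)(=O)[c:5]1[n:9](-c2ccccc2)[n:8][c:1](C(F)F)[n:7]1`. As drawn, from left to right, this step is a 1,3-dipolar cycloaddition of a nitrile imine to a cyano group.

The first partner is a chain of three atoms. C1 carries the difluoromethyl group and is joined by a triple bond to N8, which bears the formal positive charge. N8 is bonded to N9, which bears the formal negative charge and the phenyl ring. In the other partner, C5 carries the methylsulfonyl group and is joined by a triple bond to N7.

Now read the right-hand side. Two bonds form, C1-N7 and N9-C5: the two ends of the chain, C1 and N9, each find one atom of the other partner. The drawn product is a five-membered ring of C1, N8, N9, C5 and N7. The difluoromethyl group, the phenyl ring and the methylsulfonyl group stand on the same atoms on both sides of the scheme. C1-N8 and N7-C5 are triple bonds on the left and ring bonds on the right.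

Energies and bond orders now need their terms. Here the level is B3LYP-D3(BJ)/def2-SVP in the gas phase, energies are told in electronic energy and a barrier is measured from the complex of the two partners, save where something else is named. The charges are IAO charges and the bond orders are of Wiberg's kind, in the IAO basis.

Where do C1, N7, N9 and C5 stand near the start of the stretch?
At 2% of the stretch of the path in which the bonds change, the electronic energy at B3LYP-D3(BJ)/def2-SVP in the gas phase is 4.9 kcal/mol above the complex of the two partners, with C1-N7 at 2.56 Å (bond order 0.06), N9-C5 at 2.44 Å (0.10).

Where does the transition state lie?
The transition state comes at 30% of the stretch of the path in which the bonds change.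

How high does it stand above the complex of the two partners?
The calculation gives a barrier that comes to 7.1 kcal/mol in electronic energy above the complex of the two partners at B3LYP-D3(BJ)/def2-SVP in the gas phase. Beside it stands a barrier that comes to 8.8 kcal/mol in electronic energy above the complex of the two partners at ωB97M-V/def2-TZVP//B3LYP-D3(BJ)/def2-SVP in the gas phase.

How far have the two forming bonds come at that saddle point?
At the transition state the two forming bonds stand, on average, at 16% of their change in bond order; under 40% counts as early and over 60% as late, so it is early; the per cent of the stretch measures something else, the place on the way. Along the path the bonds change in one stage.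

What do C1-N7 and N9-C5 look like on the far side of the transition state?
At 76% of the stretch of the path in which the bonds change, the electronic energy at B3LYP-D3(BJ)/def2-SVP in the gas phase is 26.3 kcal/mol below the complex of the two partners, with C1-N7 at 1.61 Å (bond order 0.96), N9-C5 at 1.74 Å (0.83).

The path goes on beyond the point at 76% of that stretch: the energy there is still 54.3 kcal/mol above the minimum at the product end of the path. The calculation finds a -80.6 kcal/mol reaction energy in electronic energy between the minima at the two ends of the path at B3LYP-D3(BJ)/def2-SVP in the gas phase.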